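`Br[C:8]#[N+:2][O-:1].c1coc([CH:6]=[S:3])n1`

Bromine sits directly on C8 of the small nitrile oxide `Br[C:8]#[N+:2][O-:1]` and is its only substituent. Along its short chain, C8 is triple-bonded to N2, and N2 is joined to O1; N2 carries the formal plus charge and O1 the formal minus charge. The partner `c1coc([CH:6]=[S:3])n1` is a thioaldehyde. Its C6 holds one hydrogen, is double-bonded to S3, and stands on the carbon of an oxazole ring that lies between the ring oxygen and the ring nitrogen. S3 bears nothing else and stands at the open end of that double bond. The two molecules join at both ends of each reacting unit: two bonds form, C8-S3 and O1-C6, and none breaks. The triple bond C8-N2 becomes a double bond, and S3-C6 drops to a single bond. The product `Br[C:8]1=[N:2][O:1][C@@H:6](c2ncco2)[S:3]1` has a new ring of five atoms. In it, C8 bears S3 beside its bromine, C6 is a saturated carbon and a stereocentre that now bears O1, and N2 and O1 are uncharged.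

34 reactions that we have computed ourselves make up a card (the numbers of one class's reactions, counted together) of this reaction's class: each is, as drawn, a 1,3-dipolar cycloaddition of a nitrile oxide to a thiocarbonyl group; these reactions all pair a nitrile oxide with a thioaldehyde whose thioformyl group stands on a saturated carbon or an aromatic ring, or a thioketone; each holds 11 to 21 non-hydrogen atoms in all. Energies are electronic energies at ωB97M-V/def2-TZVP//B3LYP-D3(BJ)/def2-SVP in the gas phase; a barrier counts from the separated molecules. Eight of ten barriers of the card lie between 1.7 kcal/mol and 5.5 kcal/mol; the median is 3.5 kcal/mol. The card checks itself: one member is left out and estimated by the median of the rest, and so each in turn; the mean miss is 1.2 kcal/mol, and 79% of the members are met within two kcal/mol. For this reaction the estimate, the median of the other members, is 3.6 kcal/mol. This reaction's barrier from the calculation itself is 2.5 kcal/mol. Against the card's middle eight tenths this barrier lies inside the span. 1.1 kcal/mol too high: so the estimate came out, a miss about as large as the card's mean error of 1.2 kcal/mol. At the saddle point, C8-S3: between 2.35 Å and 2.49 Å in eight of ten of the card's reactions, 2.43 Å by the card's estimate, 2.44 Å in the calculation; O1-C6: between 2.34 Å and 2.57 Å in eight of ten of the card's reactions, 2.47 Å by the card's estimate, 2.53 Å in the calculation.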